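What barrier does the step below have in two kinds of calculation on one set of geometries, where does the difference between them stand among steps of its class, and what allowance does that give for a next step of the class?

In `CC(C)(C)[CH:8]=[C:9]=O`, a tert-butyl group and one hydrogen sit on C8, and the neighbouring C9 carries an oxygen that bears no label. In `FC=[C:4]=[O:1]`, C4 carries O1 at one end, and at the other it is joined to an unlabelled carbon that bears one fluorine and one hydrogen. The step as drawn is `CC(C)(C)[CH:8]=[C:9]=O.FC=[C:4]=[O:1]>>CC(C)(C)[C@H:8]1[C:9](=O)[O:1]/[C:4]1=C/F`. As drawn, from left to right, this step is a [2+2] cycloaddition of two ketenes to a 4-alkylidene beta-lactone (the diketene type).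

Both reactants are ketenes: in each, a central carbon has a double bond to an end carbon and a double bond to an oxygen. In the tert-butyl ketene, C9 is the central carbon and C8 the end carbon. In the fluoroketene, C4 is the central carbon and O1 the oxygen. The atoms that react are therefore the two carbons of one ketene and the carbon and oxygen of the other. Two bonds form: C8-C4 joins the end carbon of the tert-butyl ketene to the central carbon of the fluoroketene, and C9-O1 joins the central carbon of the tert-butyl ketene to the oxygen of the fluoroketene. C8-C9 drops to a single bond, and C4-O1 drops to a single bond.

New in the product is a four-membered ring of C8, C9, O1 and C4. C8 now bears the tert-butyl group and its hydrogen and is drawn as a stereocentre. C9 bears a carbonyl oxygen, and C4 bears an exocyclic double bond to the fluorine-bearing carbon.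

Counted from the separated molecules: electronic energies, gas phase, geometries from B3LYP-D3(BJ)/def2-SVP throughout. This step's barrier reads 6.3 kcal/mol at B3LYP-D3(BJ)/def2-SVP and 9.6 kcal/mol at ωB97M-V/def2-TZVP, a move by +3.3 kcal/mol. Over 266 steps of the class, computed alike, that change has a median of +2.4 kcal/mol; its middle eight tenths run from +0.7 kcal/mol to +3.4 kcal/mol: this step lies inside that span. What to allow for on a next step of this class computed alike: 1.7 kcal/mol around the barrier at B3LYP-D3(BJ)/def2-SVP with the class's median added, as in eight of ten or more of these steps. Tried on this step: 8.7 kcal/mol expected, 9.6 kcal/mol found at ωB97M-V/def2-TZVP: off by 0.9 kcal/mol, inside the allowance.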